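I look at the drawing first: `C[c:6]1o[c:3](C)[cH:8][cH:2]1.COC(=O)C[CH:7]=[O:4]>>COC(=O)C[C@@H:7]1[C@@:6]2(C)O[C@:3](C)([CH:8]=[CH:2]2)[O:4]1`. A methyl group sits on C6 and another on C3. Those two carbons flank the oxygen of the five-membered ring. C2 and C8 carry only hydrogen. In the other molecule C7 is the aldehyde carbon, double-bonded to O4. It carries one hydrogen and a methylene group, and the ester group hangs on that methylene. So the ester stands one carbon away from the reacting atoms.

Now I commit to the bonds. C6-C7 forms. C3-O4 forms. C7-O4 drops to a single bond. C6-C2 drops to a single bond, and C8-C3 drops to a single bond. C2-C8 rises to a double bond. The reacting atoms form a ring of six atoms in the endo transition state. The step drawn here, read from left to right, is a hetero-Diels-Alder reaction of a diene with a heterodienophile.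

How high is the climb? The forecaster reasoned that the ring must give up its stabilisation on the way. It argued that the carbonyl pi bond would cost more to break than an alkene pi bond. It pictured only a mild inductive pull from the ester. It thought the two methyl groups would help C6-C7 form. The forecaster expected a barrier typical of an unactivated aldehyde meeting such a ring.

Where does the step lead? The forecaster reasoned that the two new sigma bonds and the acetal would slightly outweigh the lost ring stabilisation and the lost carbonyl pi bond. It expected a step that ends downhill.

Now I need an energy. The setting, unless another is named: electronic energy, ωB97M-V/def2-TZVP//B3LYP-D3(BJ)/def2-SVP, the gas phase, with a barrier measured from the separated molecules. The saddle point carries a barrier of 17.9 kcal/mol at ωB97M-V/def2-TZVP//B3LYP-D3(BJ)/def2-SVP in the gas phase, in electronic energy, above the separated molecules. The blind forecast of 28.0 kcal/mol for the barrier in electronic energy above the separated molecules at ωB97M-V/def2-TZVP//B3LYP-D3(BJ)/def2-SVP in the gas phase was 10.1 kcal/mol too high.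

The two partners also offer a second zero: the complex they form. I count from there and get a barrier of 24.1 kcal/mol at ωB97M-V/def2-TZVP//B3LYP-D3(BJ)/def2-SVP in the gas phase, in electronic energy, above the complex of the two partners. I compare the two zeros at the geometry's own method next. Counted from the complex of the two partners the barrier in electronic energy at B3LYP-D3(BJ)/def2-SVP in the gas phase is 8.9 kcal/mol higher than counted from the separated molecules. One caution: in a basis of this size each partner borrows the other's basis functions once the two are close, which lowers the complex and the transition state by a few kcal/mol against the separated molecules (basis-set superposition).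

Now I keep the geometries and change only the method. With the saddle point and the minima on both sides kept as optimised at B3LYP-D3(BJ)/def2-SVP, the barrier in electronic energy above the separated molecules in the gas phase comes to 16.2 kcal/mol at B3LYP-D3(BJ)/def2-SVP, 13.0 kcal/mol at PBE0-D3(BJ)/def2-SVP, 17.5 kcal/mol at ωB97X-D/def2-SVP and 17.9 kcal/mol at ωB97M-V/def2-TZVP. I take the shifts one at a time. Going from B3LYP-D3(BJ)/def2-SVP to PBE0-D3(BJ)/def2-SVP//B3LYP-D3(BJ)/def2-SVP, in electronic energy in the gas phase, lowers the barrier, counted from the separated molecules, by 3.2 kcal/mol. The second shift comes next: going from B3LYP-D3(BJ)/def2-SVP to ωB97X-D/def2-SVP//B3LYP-D3(BJ)/def2-SVP, in electronic energy in the gas phase, raises the barrier, counted from the separated molecules, by 1.3 kcal/mol.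

I turn to the end of the path. The path closes with a 10.1 kcal/mol reaction energy at B3LYP-D3(BJ)/def2-SVP in the gas phase, in electronic energy, between the minima at the two ends of the path. The same two minima show a 2.7 kcal/mol reaction energy at ωB97M-V/def2-TZVP//B3LYP-D3(BJ)/def2-SVP in the gas phase, in electronic energy, between the minima at the two ends of the path. The separate molecules give a -3.5 kcal/mol reaction energy at ωB97M-V/def2-TZVP//B3LYP-D3(BJ)/def2-SVP in the gas phase, in electronic energy, between the separate, relaxed molecules of the two sides. The blind forecast of -8.0 kcal/mol for the reaction energy in electronic energy between the separate, relaxed molecules of the two sides at ωB97M-V/def2-TZVP//B3LYP-D3(BJ)/def2-SVP in the gas phase was 4.5 kcal/mol too low.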